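A ribose ring carries, on the carbon beside its ring oxygen, a purine, in which an imidazole ring is fused to a pyrimidine ring, and the bond to the sugar runs through an imidazole nitrogen. The whole molecule is drawn here: `n1c2c(n(c1)[C@H]1[C@@H]([C@H](O)[C@@H](CO)O1)O)nc[n:1][c:2]2[NH:4][C:5]([C@H]([NH2:7])CCS)=[O:3]`. On the pyrimidine ring, C2 stands between the ring nitrogen N1 and a fusion carbon, and it holds N4, which bears H4 and the carbonyl carbon C5 with its oxygen O3. Beyond C5 comes a carbon bearing an amine, one of whose hydrogens is H7, and a chain ending in a thiol. The moving part is the bond C5-N4. The step is a rotation about the carbon-nitrogen bond of an N-aryl amide. Before the turn H4 stands on the side of O3, and after the turn C2 does. Both geometries and energies are those of a neural network potential, OrbMol v2.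

A blind forecast came first; it had the kind of step, the drawing and a short note on the start, and no number. The forecaster reasoned that turning the axis broke the donation of the N4 lone pair into the carbonyl, while N4 also fed the electron-poor purine through C2, and this competition pointed to a barrier somewhat below that of a plain secondary amide. It read the start as the less usual cis-type amide, held by a hydrogen bond from the amine to the ring yet crowded between ring and side chain. It took the end as the ordinary trans-type form, which relieved the crowding but lost that contact and brought O3 near a ring nitrogen lone pair, and it placed the end below the start, though by a gap under the usual one for such amides. The climb from the start, it reasoned, also paid for the lost hydrogen bond. At the saddle it pictured N4 pyramidalising as the lone pair left the carbonyl, with the axis stretching.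

The calculation then followed the path from the drawn form across a saddle point to the end form. The measure is gas-phase electronic energy, from the starting form, save where noted. Reaching the top requires a climb of 9.0 kcal/mol in electronic energy to the saddle point, and the thermal treatment gives a barrier of 8.5 kcal/mol in free energy (298 K, one atmosphere, Grimme's treatment of low modes). One starting conformer lies behind the barrier. Leaving the end form takes 5.9 kcal/mol in electronic energy for the reverse step. Counted from the start, the final form is 3.1 kcal/mol higher in electronic energy. In free energy at 298 K the end lies at 2.2 kcal/mol against the start. The forecast can now be set beside these energies. For the barrier in electronic energy the guess was 14.0 kcal/mol, 5.0 kcal/mol too high. For end minus start in electronic energy the guess came to -2.5 kcal/mol, 5.6 kcal/mol too low. OrbMol v2 approximates ωB97M-V with def2-TZVPD.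

Geometry at the axis comes next. Before the turn C5-N4 is 1.40 Å, at the saddle point 1.46 Å, after the turn 1.39 Å. The guess for the axis at the saddle point, 1.45 Å, was 0.01 Å too short. C5-O3 goes from 1.21 Å before the turn to 1.20 Å in the transition state and to 1.20 Å after the turn. The turn itself appears in the torsions that start from O3. At the saddle point the torsion angle O3-C5-N4-H4 comes to 82°; it is about 0° before the turn and about 170° after the turn. At the transition state the torsion angle O3-C5-N4-C2 comes to -64°; it is about 180° before the turn and about -5° after the turn. At the saddle point both groups on N4 lean toward O3, one on each face of the carbonyl plane. The nitrogen and its tie to the purine carry the remaining geometry. The total of the bond angles around N4 reads about 350° in the transition structure, against 360° before the turn and 360° after the turn. The tilt about N4-C2, counted from flat, reads about 25° at the saddle point, against about 5° before the turn and about 10° after the turn. The side-chain amine and the ring nitrogen supply a last distance. Before the turn H7···N1 is 2.1 Å, at the transition state 4.3 Å, after the turn 5.2 Å. Only one of the two ways over the top was computed.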